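Read the groups off the drawing: `C[N+:4](=[CH2:3])[N-:6]C(=O)C(F)(F)F.CS(=O)(=O)[C:5](C)=[CH2:1]>>CS(=O)(=O)[C@:5]1(C)[N:6](C(=O)C(F)(F)F)[N:4](C)[CH2:3][CH2:1]1`. The step drawn here, read from left to right, is a 1,3-dipolar cycloaddition of an azomethine imine to an alkene. The azomethine imine, `[CH2:3]=[N+:4](C)[N-:6]C(=O)C(F)(F)F`, offers three atoms in a row. C3 is a bare methylene end, double-bonded to N4. N4, the middle atom, has a methyl group and the formal positive charge. N6, at the far end, has the formal negative charge and bears a trifluoroacetyl group, whose carbonyl carbon is bonded straight to it, with the three fluorines on the carbon next along. The alkene, `[CH2:1]=[C:5](C)S(C)(=O)=O`, has two different ends. C1 is a methylene end with two hydrogens and no other group. C5 bears a methyl group and a methylsulfonyl group, the latter attached through sulfur. Two bonds form: C3-C1 joins the two methylene ends, and N6-C5 joins the acylated nitrogen to the carbon with the sulfonyl group. C3-N4 drops to a single bond, and C1-C5 drops to a single bond. The formal charges on N4 and N6 are gone in the product, `C[N:4]1[CH2:3][CH2:1][C@:5](C)(S(C)(=O)=O)[N:6]1C(=O)C(F)(F)F`, a five-membered ring running N4, C3, C1, C5, N6. In that ring C5 is a stereocentre, bonded to N6, C1, the methyl carbon and sulfur, and it is drawn in one configuration. A solvent model enters by single points alone, on the geometries optimised in the gas phase; as its zero a barrier has the separated molecules; one level serves throughout, B3LYP-D3(BJ)/def2-SVP, and the energies are electronic. This step has a barrier of 4.4 kcal/mol in the gas phase and one of 8.0 kcal/mol in a conductor-like polarizable continuum model of acetonitrile; that makes a shift of +3.6 kcal/mol. Looking at all 221 counted steps of this class, a median shift of +3.0 kcal/mol is found, and a span of +1.4 kcal/mol to +5.1 kcal/mol for eight of ten; this step belongs to those counted and lies within that span. Where a further step of this class comes in, its barrier in the gas phase plus 3.0 kcal/mol stands for the one in the conductor-like model of acetonitrile, plus or minus 2.1 kcal/mol, the span's greatest distance from the median; what the margin covers is the shift's spread among the counted steps, not a model's error; more than half of the median shift is margin here (2.1 kcal/mol of 3.0 kcal/mol): the direction carries to a further step, the size much less so. On the present step 4.4 kcal/mol plus 3.0 kcal/mol comes out at 7.4 kcal/mol, beside 8.0 kcal/mol computed in the conductor-like model of acetonitrile, so that 0.6 kcal/mol lies between the two, inside the margin; without the 3.0 kcal/mol of the rule the gap is 3.6 kcal/mol. This step's numbers are for its exo transition state, which lies above the endo one. This step's gas-phase barrier is better taken from ωB97M-V/def2-TZVP, which on the same geometries gives 13.3 kcal/mol.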